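Which bonds have to be made and which broken in `C[N:6]([C:7](=O)O)[CH2:2]N>>C/[N:6]=[CH:2]/N.O=[CH:7]O`?

Two bonds have to break and one has to form: C2-H2 and N6-C7 break, C7-H2 forms, and C2-N6 rises to a double bond. What is called its class here: steps of two public data sets, computed anew, whose bonds form, break and change in order between the same elements and in the same pattern as this one's.

Start with the reactant, `C[N:6]([CH2:2]N)[C:7](=O)O`, a carbamic acid with a substituted nitrogen. N6 is its centre: this nitrogen carries three groups and no hydrogen, namely a methyl group, the carboxyl carbon C7 and the methylene carbon C2. C7 bears a carbonyl oxygen and a hydroxyl group, and its third neighbour is N6. C2 bears an amino group and two hydrogens, and H2 is one of those two. The methyl group on N6, the amino group on C2, and the hydroxyl group and carbonyl oxygen on C7 stand outside the bonds that change; each of them stays attached to the same atom from start to finish. Every atom in the reactant and in the products is drawn with no formal charge.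

At the saddle point the reacting atoms C2, N6, C7 and H2 form a ring of four atoms. Breaking N6-C7 parts the reactant into two molecules. One is `C/[N:6]=[CH:2]/N`, whose new feature is the double bond C2-N6: C2 now bears one hydrogen and the amino group, and N6 bears the methyl group beside that double bond. The other is formic acid, `O=[CH:7]O`, in which C7 now bears the former H2 in place of N6.

On geometries from B3LYP-D3(BJ)/def2-SVP throughout: electronic energies in the gas phase, with barriers from the minimum at the reactant end of the path. The barrier of this step: 83.2 kcal/mol at M06-2X/def2-TZVP; 81.8 kcal/mol at ωB97M-V/def2-TZVP; the move, -1.4 kcal/mol. The 86 steps of its class computed alike show -1.1 kcal/mol in the median for that change, eight of ten between -2.0 kcal/mol and -0.3 kcal/mol: this step lies inside that span. For a next step of this class computed alike: add the class's median to the barrier at M06-2X/def2-TZVP and allow for 0.9 kcal/mol: in eight of ten or more of these steps the sum lay that near the barrier at ωB97M-V/def2-TZVP. On this step itself 83.2 kcal/mol with the median added gives 82.1 kcal/mol, 0.3 kcal/mol from the 81.8 kcal/mol at ωB97M-V/def2-TZVP: within that allowance; taken as it is, the barrier at M06-2X/def2-TZVP misses that at ωB97M-V/def2-TZVP by 1.4 kcal/mol; this step is one of the 86 steps counted.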